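Start with what hangs on the reacting atoms in the drawing: `C/[CH:2]=[CH:3]\[CH:5]=[CH2:7].Clc1ccccc1[CH:8]=[O:6]>>C[C@@H:2]1[CH:3]=[CH:5][CH2:7][O:6][C@H:8]1c1ccccc1Cl`. On the chain, C2 carries a methyl group and C7 is a bare methylene end. On the other partner, C8 carries a hydrogen and a benzene ring, and a chlorine stands on the ring carbon next to the one that holds C8.

As drawn, from left to right, this step is a hetero-Diels-Alder reaction of a diene with a heterodienophile.

Which bonds change? Two bonds form: C2-C8 and C7-O6. C3-C5 rises to a double bond, while C2-C3, C5-C7 and C8-O6 each drop to a single bond. The transition state is endo, and its reacting atoms form a ring of six.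

What would you guess from this alone? The forecaster reasoned that a plain aldehyde would be a poor partner for this chain without a Lewis acid. It reasoned that the methyl group on C2 would be forced inward against a hydrogen on C7. It expected that cost to appear in the barrier. The forecaster thought the chlorine would add a further cost around C8. For the overall change, the forecaster reasoned that turning two pi bonds into two sigma bonds would release energy. It expected the strong carbon-oxygen pi bond and the lost conjugation of the aldehyde to take some of that back.

Now you can turn to the calculation. Here the level is ωB97M-V/def2-TZVP//B3LYP-D3(BJ)/def2-SVP in the gas phase, energies are told in electronic energy and a barrier is measured from the separated molecules, save where something else is named.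

So how high is the saddle point? The calculation places it at a 27.0 kcal/mol barrier above the separated molecules, in electronic energy at ωB97M-V/def2-TZVP//B3LYP-D3(BJ)/def2-SVP in the gas phase. The blind forecast of 31.0 kcal/mol for the barrier in electronic energy above the separated molecules at ωB97M-V/def2-TZVP//B3LYP-D3(BJ)/def2-SVP in the gas phase was 4.0 kcal/mol too high.

That is one number of several, so walk through the kinds of energy. Zero-point energy brings you to a 29.2 kcal/mol barrier above the separated molecules, in electronic energy with zero-point energy at ωB97M-V/def2-TZVP//B3LYP-D3(BJ)/def2-SVP in the gas phase. Next comes a 28.1 kcal/mol barrier above the separated molecules, in enthalpy at ωB97M-V/def2-TZVP//B3LYP-D3(BJ)/def2-SVP in the gas phase.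

What is the free energy of activation? It is the height of the saddle point that enters a rate constant.

The harmonic treatment yields a 43.2 kcal/mol barrier above the separated molecules, in free energy (harmonic, 1 atm) at ωB97M-V/def2-TZVP//B3LYP-D3(BJ)/def2-SVP in the gas phase. Change the standard state and you read a 41.3 kcal/mol barrier above the separated molecules, in free energy (harmonic, 1 M) at ωB97M-V/def2-TZVP//B3LYP-D3(BJ)/def2-SVP in the gas phase. Handle the low modes differently and you find a 43.8 kcal/mol barrier above the separated molecules, in free energy (low modes after Grimme, 1 atm) at ωB97M-V/def2-TZVP//B3LYP-D3(BJ)/def2-SVP in the gas phase. Change the standard state once more and you arrive at a 41.9 kcal/mol barrier above the separated molecules, in free energy (low modes after Grimme, 1 M) at ωB97M-V/def2-TZVP//B3LYP-D3(BJ)/def2-SVP in the gas phase.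

And the method? Keeping the structures of the saddle point and of the minima on both sides as B3LYP-D3(BJ)/def2-SVP gave them, the barrier in electronic energy above the separated molecules in the gas phase is 21.8 kcal/mol at B3LYP-D3(BJ)/def2-SVP, 19.6 kcal/mol at PBE0-D3(BJ)/def2-SVP, 22.7 kcal/mol at PBE0-D3(BJ)/def2-TZVP, 29.3 kcal/mol at ωB97X-D/def2-TZVP and 27.0 kcal/mol at ωB97M-V/def2-TZVP.

Now take the comparisons one at a time. Set against B3LYP-D3(BJ)/def2-SVP, PBE0-D3(BJ)/def2-SVP//B3LYP-D3(BJ)/def2-SVP lowers the barrier, counted from the separated molecules, by 2.2 kcal/mol; both barriers are in electronic energy in the gas phase. The second comparison is this: set against B3LYP-D3(BJ)/def2-SVP, PBE0-D3(BJ)/def2-TZVP//B3LYP-D3(BJ)/def2-SVP moves the barrier, counted from the separated molecules, by 0.9 kcal/mol: the two values count as about the same; both barriers are in electronic energy in the gas phase. For the third, set against B3LYP-D3(BJ)/def2-SVP, ωB97X-D/def2-TZVP//B3LYP-D3(BJ)/def2-SVP raises the barrier, counted from the separated molecules, by 7.5 kcal/mol; both barriers are in electronic energy in the gas phase.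

Where does the step lead? The two sides differ by a reaction energy of -26.0 kcal/mol between the separate, relaxed molecules of the two sides, in electronic energy at ωB97M-V/def2-TZVP//B3LYP-D3(BJ)/def2-SVP in the gas phase. The blind forecast of -19.0 kcal/mol for the reaction energy in electronic energy between the separate, relaxed molecules of the two sides at ωB97M-V/def2-TZVP//B3LYP-D3(BJ)/def2-SVP in the gas phase was 7.0 kcal/mol too high. The path has a reaction energy of -17.9 kcal/mol between the minima at the two ends of the path, in electronic energy at ωB97M-V/def2-TZVP//B3LYP-D3(BJ)/def2-SVP in the gas phase. It also has a reaction energy of -13.8 kcal/mol between the minima at the two ends of the path, in electronic energy at B3LYP-D3(BJ)/def2-SVP in the gas phase.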